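`C[Si-:5](C)[S@@H+:3]CCc1cc(F)cc(F)c1>>C[SiH:5](C)[S:3]CCc1cc(F)cc(F)c1`

`CCCCC[S@@H+:3][Si-:5](C)C>>CCCCC[S:3][SiH:5](C)C`

The two reactions drawn here belong to one class: read from left to right, each is a shift of a hydrogen from sulfur to silicon in the Lewis adduct of a silylene with a single thiol molecule, the second half of the insertion into the S-H bond, computed in the gas phase.

The single change between the two structures is the group at the far end of the two-carbon chain on sulfur. The 3,5-difluorophenyl member carries there a phenyl ring with two fluorine atoms, each meta to the chain. The propyl member carries an unbranched propyl group, and its sulfur substituent is a straight chain of five carbons. The rest of the drawing is the same in both. In each reactant, S3 has a positive formal charge and three substituents: the chain, H3 and Si5. Si5 has a negative formal charge and three bonds, to S3 and to two methyl groups. Each reactant is neutral overall. In both reactions the S3-H3 bond breaks and the Si5-H3 bond forms in the same step, and H3 passes from S3 to Si5. The changed group stands on neither of these atoms and next to neither: two methylene carbons separate it from S3, and S3 separates the chain from Si5. Each product carries no formal charges. Its S3 has two bonds, to the chain and to Si5, and its Si5 has four, to S3, the former H3 and two methyl groups.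

The numbers compared are barriers at B3LYP-D3(BJ)/def2-SVP in the gas phase; no structure is optimised anew for the other kind of energy: geometries and harmonic frequencies are those of B3LYP-D3(BJ)/def2-SVP; the two barriers have the same kind of zero: the reactant at its lowest located minimum; which barrier is the lower is said only for gaps over 1.0 kcal/mol; the zero-point-corrected energy is the electronic energy plus the zero-point energy of the harmonic vibrations. The barriers in electronic energy are 8.4 kcal/mol for the 3,5-difluorophenyl member and 10.3 kcal/mol for the propyl member: the two lie 1.9 kcal/mol apart, and the 3,5-difluorophenyl member has the lower barrier. In the zero-point-corrected energy, the 3,5-difluorophenyl member has a barrier of 6.3 kcal/mol and the propyl member one of 8.2 kcal/mol: the two lie 1.9 kcal/mol apart, and the 3,5-difluorophenyl member has the lower barrier. From electronic energy to the zero-point-corrected energy the 3,5-difluorophenyl member's barrier moves by -2.1 kcal/mol and the propyl member's by -2.1 kcal/mol: taken as the propyl member's barrier less the 3,5-difluorophenyl member's, the gap is +1.9 kcal/mol before the change and after, the same to the tenth. Over 157 counted pairs, made of 136 reactions of this class, a gap moves by 0.1 kcal/mol in the median where a barrier moves by 2.3 kcal/mol (sizes alone), and by 0.2 kcal/mol or less in eight pairs of ten; taken over the 58 pairs whose gap is called in electronic energy: the same order in the zero-point-corrected energy in 57, the other order in none, too close to call in 1; this pair is among those counted. Turning to a further pair of the class, the gap in the zero-point-corrected energy is estimated as the gap in electronic energy, plus or minus 0.2 kcal/mol in eight cases of ten; the barriers themselves move at least twice as far: 2.3 kcal/mol in the median against 0.1 kcal/mol; these numbers are on the change of the kind of energy alone, not on how true the harmonic treatment is. For this pair the gap's move is 0.0 kcal/mol: within the 0.2 kcal/mol that covers eight cases of ten; the pair's order holds: the 3,5-difluorophenyl member has the lower barrier in electronic energy and in the zero-point-corrected energy.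

How often such an estimate holds was counted on some computed cases of the class; for further cases it may hold less often.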